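`CO[C@@H](CCc1ccccc1)C[C:6](c1ccccc1)=[O:8].[FeH2:7]<-1<-2(<-[P:5](CC[NH:3]1CC[P]2(C)C)(C)C)<-[C-]#[O+]`

On both sides of the step, the methoxy group, both phenyl rings and the hydrogen H7a on Fe7 stay in place, and the stereocentre bearing the methoxy group keeps its configuration. The step reads as follows: `CO[C@@H](CCc1ccccc1)C[C:6](c1ccccc1)=[O:8].[FeH2:7]<-1<-2(<-[P:5](CC[NH:3]1CC[P]2(C)C)(C)C)<-[C-]#[O+]>>CO[C@@H](CCc1ccccc1)C[C@@H:6](c1ccccc1)[O-:8].[FeH+:7]<-1<-2(<-[NH:3](CC[P]1(C)C)CC[P:5]2(C)C)<-[C-]#[O+]`. In kind, the step is a hydride transfer from iron to a carbonyl carbon, which gives an ion pair. The organic partner is a ketone, in which C6 carries O8, a phenyl ring and the chain with the methoxy group. An arrow in the drawing is a bond whose two electrons come from the ligand. OrbMol v2 (a neural network potential) supplied energies and coordinates. The ligands of Fe7 at the start include carbon monoxide and an amine pincer with two dimethylphosphino arms. In that pincer, N3 carries H3 and links through ethylene bridges to P5 and to the second phosphorus atom, and Fe7 also carries H7b and H7a. This is one step of the cycle, from a complex treated as already formed. In the drawing C6-H7b forms, and Fe7-H7b breaks. The drawn product has the former H7b on C6, which becomes a new stereocentre, with a negative charge on O8 and a positive charge on Fe7. H3 stays on N3 in that product. The drawing leaves several matters open. How far has H7b travelled between Fe7 and C6 at the top of the barrier? Has H3 on N3 begun to reach O8 by then? What holds O8 in the final form, and does H7b part from Fe7 entirely? At the start the two molecules lie together as one complex. No bond lengths are given for the start and the end, as too few were checked. The complex was taken as a singlet throughout. C6-H7b is 1.65 Å at the top of the barrier, and Fe7-H7b comes to 1.65 Å at the top of the barrier. At the top of the barrier O8···H3 is 1.77 Å, while N3-H3 is 1.03 Å at the top of the barrier. O8-C6 is 1.25 Å at the top of the barrier. At the top of the barrier Fe7-H7a reads 1.54 Å, and at the top of the barrier Fe7-N3 stands at 2.06 Å. Fe7-P5 reads 2.19 Å at the top of the barrier. The step ends at an ion pair, in which O8 is held by H3 on N3. At the end H7b still bridges to Fe7, although the drawing gives no bond. OrbMol v2 imitates ωB97M-V/def2-TZVPD; a small network trained at this level on like steps corrected its electronic energies. Zero-point energy is left out of the electronic energies, while a hydrogen moves in this step. Counting starts at the first minimum, with gas-phase electronic energy. This step has a 7.4 kcal/mol barrier. Only one starting conformer and arrangement of the partners was followed. The step ends 2.2 kcal/mol above its start, and the profile gives 5.2 kcal/mol for the reverse step.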